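Picture what the forecaster had on the desk: the two drawn sides of the step, the list of bonds that change, the method and the medium. What was missing? Every computed number: no energy, no length, no bond order.

Let us read the same drawing. The starting molecule is `[H]/N=C(\C[CH:2](C)C)[C:7](=O)[OH:5]`. C2 carries two methyl groups, a methylene group and the hydrogen H2. C7 is the carbon of the acid group, and O5 is the oxygen of its hydroxyl group. On the other side stand `[H]/N=C1\C[C:2](C)(C)[C:7]1=O` and water, `[OH2:5]`. What has to happen? C2-C7 forms and O5-H2 forms, while C2-H2 breaks and C7-O5 breaks. The carbon product is a ring of four carbons with a ketone and an imine side by side.

How did the forecaster go on from there? The forecaster reasoned that nothing around C2 helps H2 to leave. It reasoned that the hydroxyl oxygen should be a poor taker of hydrogen until its own bond to carbon has largely gone. The forecaster pictured four bonds changing in one compact arrangement, with no help from any surroundings, and expected a very high barrier. The forecaster thought that the small ring would have to be close to made before H2 could be handed to O5. The forecaster also judged that the products would lie above the starting molecule in energy. From these two thoughts it expected a transition state that looks like the products. The C2-C7 contact should then already be short, and the O5-H2 bond should be advanced yet still stretched.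

Now the calculation, and you start with the geometry. At the saddle point the reacting atoms C2, H2, O5 and C7 form a ring of four atoms. How close have the two carbons come? The optimised structure has C2-C7 measuring 2.15 Å at the transition state, against C2-C7 measuring 1.55 Å at the product end of the path. The blind forecast of 2.05 Å for C2-C7 at the transition state was 0.10 Å too short, which counts as a hit.

And the hydrogen on its way to oxygen? The same structure shows O5-H2 measuring 1.18 Å, with O5-H2 measuring 0.97 Å at the product end of the path as the end value. On this distance, the blind forecast of 1.35 Å for O5-H2 at the transition state was 0.17 Å too long.

The two bonds that break deserve a look as well. In the starting minimum you find C2-H2 measuring 1.10 Å at the reactant end of the path and C7-O5 measuring 1.35 Å. The saddle point has C2-H2 measuring 1.51 Å at the transition state and C7-O5 measuring 1.84 Å.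

How high is the climb? A word on conventions comes before the answer: unless something else is named, an energy here is an electronic energy at M06-2X/def2-TZVP on geometries from B3LYP-D3(BJ)/def2-SVP in the gas phase, and a barrier is counted from the minimum at the reactant end of the path. The path leads over a 91.3 kcal/mol barrier in electronic energy above the minimum at the reactant end of the path at M06-2X/def2-TZVP//B3LYP-D3(BJ)/def2-SVP in the gas phase. The blind forecast of 88.0 kcal/mol for the barrier in electronic energy above the minimum at the reactant end of the path at M06-2X/def2-TZVP//B3LYP-D3(BJ)/def2-SVP in the gas phase was 3.3 kcal/mol too low. For the whole step the calculation finds a reaction energy in electronic energy between the minima at the two ends of the path at M06-2X/def2-TZVP//B3LYP-D3(BJ)/def2-SVP in the gas phase that comes to 29.0 kcal/mol.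

What remains is the question of how far each bond has come at the top. Here you turn to bond orders. A word on what they are: bond orders are Wiberg bond orders in the IAO basis and charges are IAO charges, at B3LYP-D3(BJ)/def2-SVP. Take the forming bonds: C2-C7 has covered 34% of the way to its product bond order at the transition state, and O5-H2 has covered 51% of the way to its product bond order. Then the breaking bonds: C2-H2 has covered 69% of the way to its product bond order, and C7-O5 has covered 60% of the way to its product bond order. Two of the pairs can be set against each other directly: at the transition state, C2-H2 is further along than C2-C7, and at the transition state, C2-C7 is less advanced than C7-O5. The forecaster's guess that the small ring would be close to made before H2 was handed to O5 does not hold. As for the course of the path, along the path the bonds change in one stage, and along the path C2-H2 and O5-H2 change together. The four values can be drawn into one figure: on average the four forming and breaking bonds stand at 54% of their change in bond order at the transition state. Where on the path does that put the saddle point? Here is the answer: the blind forecast that the transition state would be late does not hold: the saddle point is central.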